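A: At the reactant end of the path stands `N#C[C:2]1([N+:5](=[O:8])[O-:3])CC[CH2:7]1`, a ring of four carbon atoms. C2 carries the cyano group and the nitro group, and its ring neighbour C7 carries H7. As drawn, C2 has four single bonds: to the cyano carbon, to N5, to C7 and to a ring methylene carbon.

B: Name the atoms of the nitro group.

A: N5 holds a formal positive charge and O3 a formal negative one, and O8 is doubly bonded to N5. The two methylene carbons of the ring other than C7 stand outside the drawn change.

B: Now the drawn change itself.

A: The whole step is `N#C[C:2]1([N+:5](=[O:8])[O-:3])CC[CH2:7]1>>N#C[C:2]1=[CH:7]CC1.[N:5](=[O:8])[OH:3]`. As drawn, from left to right, this step is a five-centre loss of nitrous acid from a nitroalkane.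

B: Go through the bonds as drawn.

A: H7-O3 forms. H7-C7 breaks, and C2-N5 breaks. C7-C2 rises to a double bond within the same ring of four. One product keeps that ring, with the cyano group still on C2. The other holds N5, O8, O3 and H7, with the former H7 now on O3 and O8 still on N5.

B: H7, C7, C2, N5 and O3 carry the change, then. Give me the conventions for following them along the path.

A: For the energies, unless the sentence names something else, read every energy as electronic energy at B3LYP-D3(BJ)/def2-SVP in the gas phase and every barrier as measured from the minimum at the reactant end of the path. For the bonds, bond orders are Wiberg bond orders in the IAO basis and charges are IAO charges.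

B: Where do H7-O3, H7-C7 and C2-N5 stand on the climb?

A: 26% of the way along the stretch of the path in which the bonds change, the electronic energy at B3LYP-D3(BJ)/def2-SVP in the gas phase lies 16.7 kcal/mol above the minimum at the reactant end of the path; H7-O3 measures 2.06 Å (bond order 0.03), H7-C7 measures 1.10 Å (0.91), C2-N5 measures 1.92 Å (0.58).

B: Where does the transition state lie?

A: The transition state is reached at 77% of the stretch of the path in which the bonds change.

B: How high is it?

A: The calculation finds a 44.1 kcal/mol barrier in electronic energy above the minimum at the reactant end of the path at B3LYP-D3(BJ)/def2-SVP in the gas phase. Beside it stands a 49.0 kcal/mol barrier in electronic energy above the minimum at the reactant end of the path at ωB97M-V/def2-TZVP//B3LYP-D3(BJ)/def2-SVP in the gas phase.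

B: Early or late, going by the bond orders?

A: At the transition state the three forming and breaking bonds stand, on average, at 62% of their change in bond order; under 40% counts as early and over 60% as late, so it is late; the per cent of the stretch measures something else, the place on the way. The path has a single stage.

B: What do H7-O3, H7-C7 and C2-N5 show beyond the saddle point?

A: 99% of the way along the stretch of the path in which the bonds change, the electronic energy at B3LYP-D3(BJ)/def2-SVP in the gas phase lies 30.8 kcal/mol above the minimum at the reactant end of the path; H7-O3 measures 0.99 Å (bond order 0.77), H7-C7 measures 1.83 Å (0.07), C2-N5 measures 2.37 Å (0.05). At 99% of that stretch the path is not yet at its end: the energy there lies 14.2 kcal/mol above the minimum at the product end of the path. The computed step carries a 16.6 kcal/mol reaction energy in electronic energy between the minima at the two ends of the path at B3LYP-D3(BJ)/def2-SVP in the gas phase.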